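I start at the reactant end of the path, with the two partners as drawn: `O[O-:2].C[S+:8](C)[CH2:9]C1CC1>>O[O:2][CH2:9]C1CC1.C[S:8]C`. I read the left side first. One partner is the anion `O[O-:2]`. O2 holds the negative charge, and the other oxygen holds a hydrogen. The second partner is the cation `C[S+:8](C)[CH2:9]C1CC1`. S8 holds the positive charge. It carries two methyl groups and C9. C9 is a methylene carbon, bonded to S8 and to one carbon of a ring. That ring has three carbons.

Now the right side. O2 is bonded to C9 in `O[O:2][CH2:9]C1CC1`, and the oxygen-oxygen bond is still there. S8 is neutral in `C[S:8]C` and still carries its two methyl groups. The ring is unchanged. So I write down the two changes and nothing else. O2-C9 forms. C9-S8 breaks. The step drawn here, read from left to right, is a bimolecular nucleophilic substitution at an onium salt by an anion.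

Three things stay open for me, and I take them one at a time. I fix my yardstick now. Unless something else is named, barriers are counted from the complex of the two partners and given in electronic energy, in a conductor-like polarizable continuum model of acetonitrile, at B3LYP-D3(BJ)/ma-def2-SVP (with p functions on hydrogen); the geometries were optimised in that medium too. Bond orders are Wiberg bond orders in the IAO basis and charges are IAO charges.

Where does the transition state lie? The transition state lies at 37% of the stretch of the path in which the bonds change. I check O2-C9 and C9-S8 in the calculation at that spot: 37% into the stretch of the path in which the bonds change, the electronic energy at B3LYP-D3(BJ)/ma-def2-SVP (with p functions on hydrogen) in a conductor-like polarizable continuum model of acetonitrile stands at 14.4 kcal/mol above the complex of the two partners; O2-C9 is 2.27 Å long (bond order 0.25), C9-S8 is 2.24 Å long (0.55).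

That settles the place, so I go to the height. How high is the barrier? The calculation gives a 14.4 kcal/mol barrier in electronic energy above the complex of the two partners at B3LYP-D3(BJ)/ma-def2-SVP (with p functions on hydrogen) in a conductor-like polarizable continuum model of acetonitrile. Beside it stands an 18.8 kcal/mol barrier in electronic energy above the complex of the two partners at ωB97M-V/def2-TZVP//B3LYP-D3(BJ)/ma-def2-SVP (with p functions on hydrogen) in a conductor-like polarizable continuum model of acetonitrile.

One question remains at this saddle point. How far have the two bonds changed there? At the transition state the two forming and breaking bonds stand, on average, at 34% of their change in bond order; under 40% counts as early and over 60% as late, so it is early; the per cent of the stretch measures something else, the place on the way.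

Now I walk on toward the product end. Along the path the bonds change in one stage. I keep my eye on O2-C9 and C9-S8 and go on along the computed path: 99% into the stretch of the path in which the bonds change, the electronic energy at B3LYP-D3(BJ)/ma-def2-SVP (with p functions on hydrogen) in a conductor-like polarizable continuum model of acetonitrile stands at 16.5 kcal/mol below the complex of the two partners; O2-C9 is 1.53 Å long (bond order 0.86), C9-S8 is 2.84 Å long (0.03).

What remains? From the point at 99% of that stretch the energy has 13.3 kcal/mol yet to fall to the minimum at the product end of the path. The whole step comes to a -29.8 kcal/mol reaction energy in electronic energy between the minima at the two ends of the path at B3LYP-D3(BJ)/ma-def2-SVP (with p functions on hydrogen) in a conductor-like polarizable continuum model of acetonitrile.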